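Here is the problem for the whiteboard: we take `[H]/N=[C:3](\[N:1]=[CH:8]\C)[C:2](/N)=[N:7]/[H]>>C[C:8]#[N:1].N=[C:3]=[C:2](N)[NH2:7]`, a single reactant that gives two molecules. How high is the barrier, and how do the two bonds to the migrating hydrogen compare at the saddle point? We want the answer in the following convention. The RGD1 data set gives the saddle point and the energies: electronic energies at B3LYP-D3/TZVP in the gas phase, each side as the set optimised it, each molecule on its own. Ours, on the set's geometries, are the bond orders (Wiberg, IAO basis) and the IAO charges, at B3LYP-D3(BJ)/def2-SVP. The set assigned the saddle point to this reaction with a trained classifier, and it reports no path followed from it at a DFT level.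

We read the structures. In the reactant, H8 sits on C8, C8 is double-bonded to N1, and N1 is bonded to C3. C3 carries C2, and C2 is double-bonded to N7. In the products, the former H8 sits on N7, and the nitrile holds C8 and N1 and the methyl group. So N7-H8 forms, while C8-H8 breaks and N1-C3 breaks. C8-N1 rises to a triple bond, C2-C3 rises to a double bond, and C2-N7 drops to a single bond.

What kind of transition state does this give? Counting H8, C8, N1, C3, C2 and N7, the reacting atoms form a ring of six atoms.

How far has the hydrogen gone over? The computed bond orders say that C8-H8 has made 75% of its change in bond order at the transition state, and N7-H8 has made 73% of its change in bond order. For the comparison we were asked about, at the transition state, C8-H8 and N7-H8 are about equally far along.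

And the cleavage that splits the skeleton? There, N1-C3 has made 57% of its change in bond order at the transition state. Where does that place the saddle point overall? In the calculation, the transition state is late.

Now, how high is it? The calculation gives a barrier of 63.6 kcal/mol above the reactant. And the energy of the reaction as a whole? It comes out as a reaction energy of 32.9 kcal/mol. For the way back there is a reverse barrier above the separate products that comes to 30.7 kcal/mol.

In short: a barrier of 63.6 kcal/mol above the reactant at B3LYP-D3/TZVP; C8-H8 and N7-H8 equally far along at the transition state.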